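The problem as it is set concerns the reaction `[H]/N=[CH:8]\[CH:9]=C.O[OH:1]>>[H]/N=[CH:8]\[O:1]O.C=[CH2:9]`, in which hydrogen peroxide and an unsaturated imine give a hydroperoxy imine and ethylene. How high is the barrier, and which of the two forming bonds, C9-H1 or C8-O1, is further along at the transition state? The convention for the answer: what follows is electronic energy at B3LYP-D3/TZVP in the gas phase wherever nothing else is named, with each barrier counted from the separate reactants, each as the data set optimised it on its own. The RGD1 data set reports no path followed from this saddle point at a DFT level; it assigned the saddle point to this reaction with a trained classifier; the energies, at B3LYP-D3/TZVP, are the set's own, and the bond orders and charges are ours, at B3LYP-D3(BJ)/def2-SVP on the set's geometries.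

The solution begins with the drawn structures. In the reactant `[H]/N=[CH:8]\[CH:9]=C`, the imine carbon C8 is joined by a single bond to the vinyl carbon C9. In `O[OH:1]`, the oxygen O1 carries the hydrogen H1. In the products, O1 is bonded to C8 in `[H]/N=[CH:8]\[O:1]O`, and the former H1 is bonded to C9 in `C=[CH2:9]`. Four bonds therefore change. C8-C9 breaks and O1-H1 breaks. C8-O1 forms and C9-H1 forms. The four reacting atoms make up a ring of four atoms at the transition state.

What would one expect of the height of such a barrier? The forecaster reasoned that both partners are closed-shell and that both breaking bonds are strong ones. It reasoned that the hydrogen would have to be handed over with poor orbital overlap inside a four-membered ring. The forecaster judged the exchange of bonds to be roughly thermoneutral, so that it expected no pull from the product side to help. A very high barrier was therefore expected.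

The calculation gives a barrier in electronic energy at B3LYP-D3/TZVP in the gas phase (above the separate reactants, each as the data set optimised it on its own) that comes to 71.2 kcal/mol. On the barrier: the blind forecast of 72.0 kcal/mol for the barrier in electronic energy at B3LYP-D3/TZVP in the gas phase (above the separate reactants, each as the data set optimised it on its own) lies 0.8 kcal/mol over the calculated value and counts as a hit. The balance between the two sides is described by a reaction energy in electronic energy at B3LYP-D3/TZVP in the gas phase (between the molecules of the two sides, each as the data set optimised it on its own) that comes to -1.0 kcal/mol. For the back reaction the calculation gives a reverse barrier of 72.2 kcal/mol in electronic energy at B3LYP-D3/TZVP in the gas phase (above the separate products, each as the data set optimised it on its own).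

The next question is what the ring looks like at the saddle point. The forecaster expected the new carbon-oxygen contact to be long and only partly made. It reasoned that oxygen would be adding to a carbon that still kept much of its bond to its carbon neighbour. The oxygen-hydrogen bond was expected to be stretched beyond its normal length but not broken, with the hydrogen pictured between its two partners.

The calculated geometry has lengths of 1.24 Å for C9-H1 and 1.97 Å for C8-O1 and 1.39 Å for O1-H1 and 1.89 Å for C8-C9 at the transition state. On the carbon-oxygen distance: the forecast of 1.95 Å for C8-O1 is 0.02 Å shorter than the calculated value and counts as a hit. On the oxygen-hydrogen distance: the forecast of 1.25 Å for O1-H1 is 0.14 Å shorter than the calculated value and counts as a hit.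

Distances alone do not say how far each bond has changed, and bond orders are the tool for that question. For what follows, charges are IAO charges and bond orders are Wiberg bond orders in the IAO basis, at B3LYP-D3(BJ)/def2-SVP on the data set's geometries. For the two forming bonds, the bond order of C9-H1 at the transition state, 0.52, is larger than that of C8-O1, 0.37. Set against each bond's whole change between reactants and products, C9-H1 has made 55% of its change in bond order at the transition state, and C8-O1 has made 36% of its change in bond order. For the two breaking bonds, O1-H1 has made 68% of its change in bond order, and C8-C9 has made 56% of its change in bond order. The carbon-carbon bond can also be set beside the new carbon-oxygen bond at the same carbon: C8-C9 is further along than C8-O1 at the transition state. Over all four bonds, on average the four forming and breaking bonds stand at 54% of their change in bond order at the transition state, and this is a central transition state. The evenness of the four changes is expressed by a synchronicity of 0.89 at the transition state.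

The charges describe the same picture at the four ring atoms. The calculation puts 0.28 e on H1 at the transition state and -0.38 e on O1. On the two carbon atoms it puts 0.18 e on C8 and -0.30 e on C9.

Answer: a barrier of 71.2 kcal/mol in electronic energy at B3LYP-D3/TZVP in the gas phase (above the separate reactants, each as the data set optimised it on its own); C9-H1 further along than C8-O1 at the transition state.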